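`CC(C)(c1cccc(Cl)c1)[C:7]#[CH:1].C[S:5][OH:4]>>CC(C)(c1cccc(Cl)c1)[C:7](=[CH2:1])[S@@:5](C)=[O:4]`

`CC(=O)OCC(C)(C)[C:7]#[CH:1].C[S:5][OH:4]>>CC(=O)OCC(C)(C)[C:7](=[CH2:1])[S@@:5](C)=[O:4]`

Each of the two reactions drawn here, read from left to right, is a syn addition of a sulfenic acid to an alkyne over five centres, giving the vinyl sulfoxide.

Both reactions share one partner, a sulfenic acid in which S5 carries a methyl group and O4, and O4 carries H4. The other partner in each is a terminal alkyne: C1 bears one hydrogen and is triple-bonded to C7, and C7 is attached to a quaternary carbon with two methyl groups. In both reactions H4 passes from O4 to C1: the O4-H4 bond breaks and the C1-H4 bond forms. In the same step the C7-S5 bond forms, S5-O4 goes from a single to a double bond, and C1-C7, a triple bond in the alkyne, is a double bond in the product.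

The one change lies at the fourth position of the quaternary carbon. In the 3-chlorophenyl member, that carbon bears a benzene ring through a ring carbon, with chlorine at the meta position. In the acetoxymethyl member, it bears a methylene group whose oxygen is the alkoxy oxygen of an acetate ester. Either group is attached one carbon away from C7, and none of its own bonds is made or broken. Each product is a vinyl sulfoxide: C7 carries S5 and the quaternary carbon, C1 is a terminal methylene that holds the former H4, and S5 carries the methyl group and O4 as the sulfoxide oxygen.

Electronic energy and the gas phase hold for every barrier here; for either member a barrier is the height above the separated molecules; two barriers that lie 1.0 kcal/mol or less apart count as too close to call; no structure is optimised anew for either level: the geometries are those of B3LYP-D3(BJ)/def2-SVP.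

At B3LYP-D3(BJ)/def2-SVP one finds a barrier of 3.2 kcal/mol for the 3-chlorophenyl member and of 5.1 kcal/mol for the acetoxymethyl member: the two lie 1.9 kcal/mol apart, and the 3-chlorophenyl member has the lower barrier.

At B3LYP-D3(BJ)/def2-TZVP the calculation gives 5.6 kcal/mol for the 3-chlorophenyl member and 8.3 kcal/mol for the acetoxymethyl member: the 3-chlorophenyl member has the lower one, by 2.7 kcal/mol.

The barriers move by +2.4 kcal/mol for the 3-chlorophenyl member and by +3.2 kcal/mol for the acetoxymethyl member between B3LYP-D3(BJ)/def2-SVP and B3LYP-D3(BJ)/def2-TZVP; with its sign, as the acetoxymethyl member's barrier less the 3-chlorophenyl member's, the gap reads +1.9 kcal/mol and then +2.7 kcal/mol: a move of 0.8 kcal/mol.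

With 212 pairs of 169 reactions of this class counted, by size, the median move is 1.8 kcal/mol for a barrier and 0.3 kcal/mol for a gap, and eight gaps of ten move by 0.6 kcal/mol or less; where the gap is called at B3LYP-D3(BJ)/def2-SVP, in 99 pairs, the order holds at B3LYP-D3(BJ)/def2-TZVP in 86, turns in none and is too close to call in 13; the count holds this pair too.

Where a further pair of the class comes in, take the gap at B3LYP-D3(BJ)/def2-SVP as the estimate of the gap at B3LYP-D3(BJ)/def2-TZVP, usually to within 0.6 kcal/mol; against a gap's 0.3 kcal/mol, a barrier's own median move is 1.8 kcal/mol: twice as much or more; the 0.6 kcal/mol comes from the spread of the gaps' moves and holds nothing of the error of either level.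

With 0.8 kcal/mol, the move of this pair's gap lies beyond the 0.6 kcal/mol that eight of ten keep; the 3-chlorophenyl member has the lower barrier at B3LYP-D3(BJ)/def2-SVP and at B3LYP-D3(BJ)/def2-TZVP alike: the order holds.

How often such an estimate holds was counted on some computed cases of the class; for further cases it may hold less often.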